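Question: for the closure of `C=CC=C=O` to `O=C1C2CC12`, how high is the barrier at each of three levels of theory, and how does the number move when the level changes?

Start from the structures as drawn, `O=[C:3]=[CH:5][CH:7]=[CH2:4]>>O=[C:3]1[CH:5]2[CH2:4][CH:7]12`. The reactant is an open chain. C3 carries the oxygen by a double bond and is doubly bonded to C5 as well. C5 bears one hydrogen and is singly bonded to C7, which bears one hydrogen and is doubly bonded to the methylene end C4. The oxygen sits on C3 throughout and stays doubly bonded to it. In the product the four carbons are joined into two three-membered rings that share the bond between C5 and C7. To get there, C5-C4 forms and C7-C3 forms. C5-C3 drops to a single bond, and C7-C4 drops to a single bond. At the saddle point the reacting atoms C3, C5, C7 and C4 form a ring of four atoms.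

The saddle point and the minima on both sides were optimised at B3LYP-D3(BJ)/def2-SVP in the gas phase; the other levels are single points on those geometries. Two questions are open. What does the climb cost at each level? What is the energy of the bicyclic ketone relative to the open chain?

A word on conventions comes before the energies: unless something else is named, an energy here is an electronic energy at B3LYP-D3(BJ)/def2-SVP in the gas phase, and a barrier is counted from the minimum at the reactant end of the path.

For the climb, the calculation gives this result: the barrier in electronic energy above the minimum at the reactant end of the path in the gas phase, always with the saddle point and the minima on both sides as optimised at B3LYP-D3(BJ)/def2-SVP, comes to 66.4 kcal/mol at B3LYP-D3(BJ)/def2-SVP, 66.5 kcal/mol at B3LYP/def2-SVP and 64.4 kcal/mol at M06-2X/def2-TZVP.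

The reaction energies come next, in the same order of levels. At the geometry's own level the calculation gives a reaction energy in electronic energy between the minima at the two ends of the path at B3LYP-D3(BJ)/def2-SVP in the gas phase that comes to 25.2 kcal/mol. The next level gives a reaction energy in electronic energy between the minima at the two ends of the path at B3LYP/def2-SVP//B3LYP-D3(BJ)/def2-SVP in the gas phase that comes to 24.8 kcal/mol. The third level gives a reaction energy in electronic energy between the minima at the two ends of the path at M06-2X/def2-TZVP//B3LYP-D3(BJ)/def2-SVP in the gas phase that comes to 19.7 kcal/mol.

Now the shifts of the barrier against the geometry's own level. Set against B3LYP-D3(BJ)/def2-SVP, B3LYP/def2-SVP//B3LYP-D3(BJ)/def2-SVP moves the barrier, counted from the minimum at the reactant end of the path, by 0.0 kcal/mol, which counts as about the same, both in electronic energy in the gas phase. Set against B3LYP-D3(BJ)/def2-SVP, M06-2X/def2-TZVP//B3LYP-D3(BJ)/def2-SVP lowers the barrier, counted from the minimum at the reactant end of the path, by 2.1 kcal/mol, both in electronic energy in the gas phase.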